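`[N-:2]=[N+:1]=[O:4].O=C(Oc1ccccc1)[CH:3]=[CH2:5]`

Question: which bonds change between nitrous oxide and the phenyl ester of acrylic acid, between which atoms, and what barrier does the step have?

The bonds change in a ring of five reacting atoms at the saddle point, O4, N1, N2, C5 and C3, and in the transition state the ester carbonyl group is s-cis to the reacting C3-C5 double bond. The reaction as drawn is `[N-:2]=[N+:1]=[O:4].O=C(Oc1ccccc1)[CH:3]=[CH2:5]>>O=C(Oc1ccccc1)[C@@H:3]1[O:4][N:1]=[N:2][CH2:5]1`. The step drawn here, read from left to right, is a 1,3-dipolar cycloaddition of nitrous oxide to an alkene.

One molecule is nitrous oxide, `[N-:2]=[N+:1]=[O:4]`, a chain of three atoms with N1 in the centre, N2 at one end and O4 at the other. As drawn, N2 carries the negative formal charge, N1 carries the positive one, and O4 has none. N1 is joined to each neighbour by a double bond.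

The other molecule is the ester, `O=C(Oc1ccccc1)[CH:3]=[CH2:5]`. Its carbon-carbon double bond joins C3 and C5. C5 is the methylene end, with two hydrogens. C3 bears one hydrogen and the ester group, whose carbonyl carbon is bonded directly to C3 and whose second oxygen carries the phenyl ring.

Two bonds form. O4-C3 joins the oxygen end of the chain to the carbon that bears the ester group, and N2-C5 joins the nitrogen end to the methylene end. O4-N1 drops to a single bond, and C3-C5 drops to a single bond. N2-N1 is drawn as a double bond in both the reactant and the product.

The product, `O=C(Oc1ccccc1)[C@H:3]1[CH2:5][N:2]=[N:1][O:4]1`, is a ring with no formal charges. C3 now bears four different groups, the hydrogen, the ester group, O4 and C5, and is a stereocentre, while C5 now bears N2.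

B3LYP-D3(BJ)/def2-SVP, gas phase, for energies, geometries and harmonic frequencies alike; in this class two molecules meet at the saddle point, and both barriers count from the separated molecules. The energy that vibrations keep at absolute zero, the zero-point energy, differs between starting point and saddle point: that difference is added. A correction of +0.9 kcal/mol leads from 23.3 kcal/mol in electronic energy to 24.2 kcal/mol with zero-point energy. Over 76 counted reactions of the class: a median of +0.8 kcal/mol, +0.5 kcal/mol to +1.1 kcal/mol for four in five. Adding 0.8 kcal/mol to the electronic barrier of each of these reactions gave the one with zero-point energy to within 0.3 kcal/mol in at least four cases in five: the margin to keep. 23.3 kcal/mol plus 0.8 kcal/mol makes 24.1 kcal/mol; computed: 24.2 kcal/mol; the gap, 0.1 kcal/mol, lies inside the margin.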